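Bond to make, by the labels in `C[C:7](/[CH:3]=[C:5](/C(=O)C(F)(F)F)[CH:9]=[CH2:6])=[C:2]=O>>C[C:7]1=[CH:3][C:5](C(=O)C(F)(F)F)=[CH:9][CH2:6][C:2]1=O`: C2-C6; nothing is drawn as breaking. The step drawn here, read from left to right, is a six-electron ring closure of a dienylketene to a cyclohexa-2,4-dienone. Notes on the reactant: C2 is the ketene carbon, double-bonded to its oxygen and to C7. C7 carries a methyl group and is joined to C3, a chain carbon with one hydrogen. C3 is double-bonded to C5. C5 carries the trifluoroacetyl group and a vinyl arm, in which C9 is double-bonded to the terminal methylene carbon C6. The six-carbon chain runs C2, C7, C3, C5, C9, C6, with the ketene carbon at one end and the methylene carbon at the other. Double-bond bookkeeping: C2-C7 drops to a single bond, C7-C3 rises to a double bond, C3-C5 drops to a single bond, C5-C9 rises to a double bond, and C9-C6 drops to a single bond. New in the product: C2-C6 closes a six-membered carbon ring, C2 is now a ring ketone carbon and C6 a ring methylene carbon. Geometries from B3LYP-D3(BJ)/def2-SVP; on them electronic energies in the gas phase, barriers from the minimum at the reactant end of the path. 4.7 kcal/mol at B3LYP-D3(BJ)/def2-SVP, 5.3 kcal/mol at B3LYP-D3(BJ)/def2-TZVP: this step's barrier moves by +0.6 kcal/mol between the two. For that change the class's median is +1.0 kcal/mol over 62 steps computed alike; eight of ten lie between +0.8 kcal/mol and +1.2 kcal/mol; this step lies under the lower end of that span. What to allow for on a next step of this class computed alike: 0.2 kcal/mol around the barrier at B3LYP-D3(BJ)/def2-SVP with the class's median added, as in eight of ten or more of these steps. If nothing is added, this step's barrier at B3LYP-D3(BJ)/def2-SVP is 0.6 kcal/mol off the one at B3LYP-D3(BJ)/def2-TZVP; the sum with the median, 5.7 kcal/mol, is 0.4 kcal/mol off, outside the allowance. This step belongs to the 62 steps counted.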